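`N1(CCCC1)Cc1c([c:2]c(COc2ccc3[C@H](OC(c3c2)=O)CCCC)cc1)OC[CH:5]=[CH2:6]`

How high is the barrier when the aryl radical at C2 bonds to C6, the terminal alkene carbon of the allyl group on the neighbouring ring position? The step as drawn is `N1(CCCC1)Cc1c([c:2]c(COc2ccc3[C@H](OC(c3c2)=O)CCCC)cc1)OC[CH:5]=[CH2:6]>>CCCC[C@@H]1c2c(C(O1)=O)cc(OCc1ccc(c3[c:2]1[CH2:6][CH:5]CO3)CN1CCCC1)cc2`. In kind, the step is a closure of a six-membered ring by an aryl radical on an allyl group.

In the reactant, C2 is the aromatic carbon that carries the unpaired electron. On one side it has the ring carbon bearing the allyl ether oxygen, and on the other the ring carbon bearing the methylene of the second ether. The pyrrolidinylmethyl group stands on the ring carbon next to the allyl ether carbon, one position beyond C2's neighbour. One bond forms, C6-C2. C6-C5 falls to a single bond, and C5 carries the unpaired electron in the product. The new ring has six members: two aromatic carbons, the oxygen and the three carbons of the former allyl group.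

What does the alkene bond look like in the reactant? The computation shows C6-C5 at 1.32 Å at the reactant end. How far apart are C6 and C2 at the saddle, and how much has the alkene bond stretched there? The optimised structure has a C6-C2 length of 2.33 Å at the saddle point, beside C6-C5 measuring 1.35 Å at the saddle point. The finished ring has a C6-C2 separation of 1.51 Å at the product end of the path, beside C6-C5 at 1.48 Å at the end of the path.

Now the energy of the ring closure. A neural network potential named OrbMol v2 provided the energies and geometries. For the energies, the zero is the starting minimum, in gas-phase free energy (low modes treated after Grimme, 298 K, 1 atm). The aryl radical faces a barrier that comes to 7.7 kcal/mol. How does the product, with its radical on C5, stand against the reactant? The ring closure comes with a -35.4 kcal/mol reaction energy between the path's two minima. The path was traced from one starting conformer. The potential mimics ωB97M-V/def2-TZVPD.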